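Which bonds change in the step `Clc1ccc([C:2]#[N+:3][S-:7])cc1.c1csc([C:9]#[CH:6])c1>>Clc1ccc(-[c:2]2[n:3][s:7][c:9](-c3cccs3)[cH:6]2)cc1`, and how high is its barrier?

In the nitrile sulfide, C2 carries a chlorophenyl ring with the chlorine para to the point of attachment. C2 is triple-bonded to N3, and N3 is bonded to S7. N3 bears a formal positive charge and S7 a formal negative charge, so the chain of C2, N3 and S7 ends in a negatively charged sulfur.

In the alkyne, C9 carries a thiophene ring, attached through the ring carbon next to sulfur. C9 is triple-bonded to C6, the terminal carbon, which bears one hydrogen.

Each reactant therefore offers two ends: C2 and S7 on one side, C6 and C9 on the other. Which end meets which? The drawn product settles that: C2 is joined to C6 and S7 is joined to C9. The carbon with the chlorophenyl ring thus meets the carbon with the hydrogen, and the sulfur meets the carbon with the thiophene ring.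

Two bonds form, C2-C6 and S7-C9, and none breaks. The product holds a five-membered isothiazole ring with its nitrogen and sulfur adjacent. Going round that ring, one meets C2, N3, S7, C9 and C6. The nitrogen-sulfur bond stays and becomes a ring bond. The chlorophenyl ring stays on C2, the thiophene ring stays on C9, and C6 keeps its hydrogen. Every atom of both reactants ends up in the one product molecule.

Each number in a solvent rests on single points at the gas-phase geometries, in electronic energy at B3LYP-D3(BJ)/def2-SVP, and is set against the gas phase; the barrier is counted from the complex of the two partners; up to 0.5 kcal/mol counts as about the same. For this step the calculation finds a barrier of 18.0 kcal/mol in the gas phase. Acetonitrile raises the barrier by 0.6 kcal/mol in the conductor-like model and raises it by 0.5 kcal/mol in SMD: the second counts as about the same as in the gas phase. Toluene raises the barrier by 0.3 kcal/mol in the conductor-like model and raises it by 0.2 kcal/mol in SMD: both count as about the same as in the gas phase. In the conductor-like model the barrier comes out about the same in acetonitrile and in toluene: 0.3 kcal/mol apart. The charges are IAO charges. The labelled atoms are C2, N3 and S7 of the nitrile sulfide and C6 and C9 of the alkyne; C2-C6 and S7-C9 are the new bonds, and C2-N3 and C6-C9 go down in bond order. Signs aside, the labelled atoms bear about as much charge at the transition state as at the reactant end of the path. In every 100 steps computed alike whose labelled atoms bear about as much charge, signs aside, at the transition state, acetonitrile in the conductor-like model lowers the barrier in 46, raises it in 18 and leaves it about the same in 36: this step belongs to the 18 with the higher barrier; in SMD acetonitrile leaves this step's barrier about the same.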